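The bonds to be made and broken carry their atom labels in the reaction `C=[N:1][CH2:4][O:5][CH:2](C)C>>C=[N:1][CH:2](C)C.[O:5]=[CH2:4]`. A carbon-nitrogen bond forms, a carbon-nitrogen bond breaks, a carbon-oxygen bond breaks and a carbon-oxygen single bond becomes a double bond: this pattern the step shares with the other members of its class, steps that start from one molecule, all from two public data sets, all recomputed alike. In the steps of one class the same bonds change and the same ones share an atom; the members have at most 10 non-hydrogen atoms. The reactant `C=[N:1][CH2:4][O:5][CH:2](C)C` is an open chain with one imine unit and one ether unit. Its nitrogen, N1, has a double bond to an unlabelled methylene carbon and a single bond to C4. C4 is a methylene carbon with two hydrogens, and it links N1 to the oxygen O5. O5 is bonded in turn to C2, which bears two methyl groups and one hydrogen as the centre of an isopropyl group. N1 and C2 stand three bonds apart along this chain, with C4 and O5 between them. In the step, C4-N1 breaks and C2-O5 breaks, C2-N1 forms, and C4-O5 rises to a double bond. The reacting atoms are N1, C4, O5 and C2, and at the saddle point they form a ring of four atoms. The one reactant molecule gives two product molecules. The new bond makes `C=[N:1][CH:2](C)C` an imine whose nitrogen N1 bears the isopropyl group, and `[CH2:4]=[O:5]` is formaldehyde, with C4 as its carbonyl carbon and O5 as its carbonyl oxygen. Counted from the minimum at the reactant end of the path: electronic energies, gas phase, geometries from B3LYP-D3(BJ)/def2-SVP throughout. This step's barrier is 69.4 kcal/mol at B3LYP/def2-SVP and 68.1 kcal/mol at B3LYP-D3(BJ)/def2-SVP: it moves by -1.3 kcal/mol. Over 128 steps of the class, computed alike, that change has a median of -0.9 kcal/mol; its middle eight tenths run from -2.0 kcal/mol to -0.4 kcal/mol: this step lies inside that span. The class's median move, -0.9 kcal/mol, is smaller than the allowance, so it is the allowance that counts; what carries over to a next step computed alike is the barrier at B3LYP/def2-SVP plus the class's median, with an allowance of 1.1 kcal/mol, as an estimate of the barrier at B3LYP-D3(BJ)/def2-SVP: of the steps counted, eight of ten or more bear that out. This step's own barriers, 69.4 kcal/mol at B3LYP/def2-SVP and 68.1 kcal/mol at B3LYP-D3(BJ)/def2-SVP, differ by 1.3 kcal/mol; the class's median added gives a sum of 68.5 kcal/mol, 0.4 kcal/mol away: within the allowance. This step belongs to the 128 steps counted.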